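`C[C:4](C)=[CH:5]O.N[CH:6]=[O:8]`

The ring of four atoms at the saddle point of this step is C4, C5, C6 and O8, and the step as drawn is `C[C:4](C)=[CH:5]O.N[CH:6]=[O:8]>>C[C:4]1(C)[O:8][CH:6](N)[CH:5]1O`. In `C[C:4](C)=[CH:5]O` a double bond joins C4, which carries two methyl groups, to C5, which carries the hydroxyl group. In `N[CH:6]=[O:8]` a double bond joins C6, which carries the amino group, to O8. Two bonds form in this step: C5-C6 and C4-O8. C4-C5 drops to a single bond, and C6-O8 drops to a single bond. In the product, O8 links C4 to C6, and C5 links C6 back to C4.

The saddle point and the minima on both sides were optimised at B3LYP-D3(BJ)/def2-SVP. Each other level in this discussion is a single point on those geometries, with the structures left as they are. Three questions are open. How high does the barrier stand at the level of the geometry? Which way does the number shift at each of the other levels? How far does it shift in each case?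

Energies are given in electronic energy at B3LYP-D3(BJ)/def2-SVP in the gas phase, unless something else is named, and a barrier is counted from the separated molecules. The first level to take keeps the basis set of the geometry's own level. Going from B3LYP-D3(BJ)/def2-SVP to B3LYP/def2-SVP//B3LYP-D3(BJ)/def2-SVP, in electronic energy in the gas phase, raises the barrier, counted from the separated molecules, by 5.8 kcal/mol. The next two levels change both the functional and the basis set. Going from B3LYP-D3(BJ)/def2-SVP to M06-2X/def2-TZVP//B3LYP-D3(BJ)/def2-SVP, in electronic energy in the gas phase, raises the barrier, counted from the separated molecules, by 2.5 kcal/mol. For the last of the three, going from B3LYP-D3(BJ)/def2-SVP to ωB97M-V/def2-TZVP//B3LYP-D3(BJ)/def2-SVP, in electronic energy in the gas phase, moves the barrier, counted from the separated molecules, by 0.4 kcal/mol, which counts as about the same.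

Now the barriers themselves, level by level, in the same order. With the saddle point and the minima on both sides kept as optimised at B3LYP-D3(BJ)/def2-SVP, the barrier in electronic energy above the separated molecules in the gas phase comes to 51.3 kcal/mol at B3LYP-D3(BJ)/def2-SVP, 57.1 kcal/mol at B3LYP/def2-SVP, 53.8 kcal/mol at M06-2X/def2-TZVP and 51.7 kcal/mol at ωB97M-V/def2-TZVP.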